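One bond has to be made and one has to be broken in `CO[C:7](=[CH2:9])[CH2:6][N+:5](C)(C)[O-:1]>>CO[C:7]([CH2:9][O:1][N:5](C)C)=[CH2:6]`: C9-O1 forms and C6-N5 breaks. On the left, N5 carries two methyl groups, a formal positive charge and O1, which carries the formal negative charge. C6 is a methylene group that joins N5 to C7, and C7 bears the methoxy group and the double bond to the methylene end C9. The atoms lie in a chain running from O1 through N5, C6 and C7 to C9, so the new bond C9-O1 joins the two ends of that chain. On the right, O1 stands between N5 and C9, N5 keeps its two methyl groups, and both formal charges are gone. The methoxy group stays on C7. C7-C6 rises to a double bond and C9-C7 drops to a single bond. As drawn, from left to right, this step is a [2,3]-Meisenheimer rearrangement of an allylic amine oxide. Following this change along the path takes a reference for energies and one for bonds. Here, what follows is electronic energy at B3LYP-D3(BJ)/def2-SVP in the gas phase, with each barrier counted from the minimum at the reactant end of the path, wherever nothing else is named. The bond orders are of Wiberg's kind, in the IAO basis. The path has a single stage. The bonds to look at are C9-O1, the one that forms, and C6-N5, the one that breaks. 24% of the way along the stretch of the path in which the bonds change, the electronic energy at B3LYP-D3(BJ)/def2-SVP in the gas phase lies 10.9 kcal/mol above the minimum at the reactant end of the path; C9-O1 measures 2.55 Å (bond order 0.10), C6-N5 measures 1.91 Å (0.56). Where does the transition state lie? The transition state is reached at 57% of the stretch of the path in which the bonds change. How far have the bond changes come there? Judged by how far the bond changes have come at the transition state, 52% on average (under 40% early, over 60% late), the transition state is central; the per cent of the stretch says where it lies on the way, which is another measure. Which of the two changing bonds has come further at the transition state? At the transition state, C9-O1 is less advanced than C6-N5. In the calculation, that saddle point carries a barrier of 14.7 kcal/mol at B3LYP-D3(BJ)/def2-SVP in the gas phase, in electronic energy, above the minimum at the reactant end of the path. Beside it stands a barrier of 27.3 kcal/mol at ωB97M-V/def2-TZVP//B3LYP-D3(BJ)/def2-SVP in the gas phase, in electronic energy, above the minimum at the reactant end of the path. The path goes on past the transition state. C9-O1 and C6-N5 are again the bonds to look at, with O1 now read against C9 and N5 against C6. 73% of the way along the stretch of the path in which the bonds change, the electronic energy at B3LYP-D3(BJ)/def2-SVP in the gas phase lies 13.2 kcal/mol above the minimum at the reactant end of the path; C9-O1 measures 1.90 Å (bond order 0.53), C6-N5 measures 2.47 Å (0.15). The point at 73% of that stretch is not the path's end: its energy stands 27.4 kcal/mol above the minimum at the product end of the path. The step has a reaction energy of -14.2 kcal/mol at B3LYP-D3(BJ)/def2-SVP in the gas phase, in electronic energy, between the minima at the two ends of the path. Do C6-N5 and C9-O1 change together, or one after the other? Along the path C6-N5 changes before C9-O1. Where on the stretch do the two bonds reach the middle of their change? C6-N5 has made half of its change by 36% of the stretch of the path in which the bonds change; C9-O1 has made half of its change by 70% of that stretch.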